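The bonds to be made in `O=C(C(F)(F)F)[C:6]#[N+:1][S-:9].CN(C)[C:2]#[N:5]>>CN(C)[c:2]1[s:9][n:1][c:6](C(=O)C(F)(F)F)[n:5]1` are C6-N5 and S9-C2. No bond breaks as drawn: C6-N1 and N5-C2, triple bonds on the left, remain as links of the ring on the right. As drawn, from left to right, this step is a 1,3-dipolar cycloaddition of a nitrile sulfide to a nitrile. Partner A is `O=C([C:6]#[N+:1][S-:9])C(F)(F)F`, which bears N1, C6 and S9, and partner B is `CN(C)[C:2]#[N:5]`, which bears C2 and N5. C6, N1 and S9 form a chain in partner A, with a formal positive charge on N1 and a formal negative charge on S9. C6 also carries a carbonyl group, which in turn bears a trifluoromethyl group. In partner B, C2 carries a dimethylamino group and N5 is the terminal atom of the triple bond. The new links join the two ends of the chain to the two ends of that triple bond. The product is a five-membered ring of one sulfur, two nitrogen and two carbon atoms.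

Two questions are open from the drawing. How long are the two new bonds at the saddle point, and which partner gives electrons to the other? For the first question, the optimised saddle point has C6-N5 at 1.93 Å and S9-C2 at 3.11 Å at the transition state, and the product end of the path has C6-N5 at 1.36 Å at the product end of the path and S9-C2 at 1.78 Å. Charges are IAO charges and bond orders are Wiberg bond orders in the IAO basis, at B3LYP-D3(BJ)/def2-SVP.

Which of the two new bonds has come further? The forming bonds show a bond order of 0.38 for C6-N5 at the transition state and a bond order of 0.10 for S9-C2. In terms of progress, C6-N5 has made 30% of its change in bond order, and S9-C2 has made 9% of its change in bond order. Does the path pause between the two ring closures? Along the path the bonds change in one stage, and along the path S9-C2 lags behind C6-N5. Where on that path does the saddle point lie? The transition state is early, and the two forming bonds have made 19% of their change in bond order on average at the transition state. The two drawn triple bonds stand at a bond order of 2.06 for C6-N1 and a bond order of 2.50 for N5-C2.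

Now the direction of electron flow. Which pairing of frontier orbitals has the narrower gap? The gap from the HOMO of partner B to the LUMO of partner A at B3LYP-D3(BJ)/def2-SVP, 3.0 eV, is smaller than the gap from the HOMO of partner A to the LUMO of partner B at B3LYP-D3(BJ)/def2-SVP, 8.2 eV. The charges at the saddle point give the direction: partner B has given up 0.20 e of charge at the transition state, and partner A has taken up 0.20 e of charge at the transition state.

How high is the climb to this point? The level is ωB97M-V/def2-TZVP//B3LYP-D3(BJ)/def2-SVP in the gas phase and the energies are given in electronic energy, unless something else is named; a barrier is counted from the separated molecules. The calculation gives a barrier in electronic energy above the separated molecules at ωB97M-V/def2-TZVP//B3LYP-D3(BJ)/def2-SVP in the gas phase that comes to 2.8 kcal/mol. And where does the step end? For the whole step, the calculation arrives at a reaction energy in electronic energy between the separate, relaxed molecules of the two sides at ωB97M-V/def2-TZVP//B3LYP-D3(BJ)/def2-SVP in the gas phase that comes to -71.3 kcal/mol.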